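Start with what is drawn. In `C[C:7](=[CH2:1])[O:3][CH2:9]/[CH:8]=[CH:5]/c1ccccn1` the oxygen O3 links two pieces. On one side is C7, which carries a methyl group and is double-bonded to the methylene end C1. On the other side is the methylene C9, then the alkene carbons C8 and C5, and C5 bears a pyridyl ring. On the way to `C[C:7]([CH2:1][C@@H:5](c1ccccn1)[CH:8]=[CH2:9])=[O:3]` the bond C1-C5 forms and O3-C9 breaks. C7-O3 rises to a double bond and C9-C8 rises to a double bond. C1-C7 drops to a single bond and C8-C5 drops to a single bond. The reacting atoms form a ring of six atoms at the transition state, in a chair shape.

The forecaster reasoned that the methyl group on C7 should help the new bond at C1. It thought that the pyridyl ring could still spread some of the developing character at C5, so that the climb would come out under that of a plain parent system. For the energy balance, the forecaster expected a release driven by trading an alkene for a carbonyl group. It reasoned that the lost link between the pyridyl ring and the alkene would take something away from that release.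

A word on conventions before any energy: what follows is electronic energy at ωB97M-V/def2-TZVP on geometries from B3LYP-D3(BJ)/def2-SVP in the gas phase wherever nothing else is named, with each barrier counted from the reactant at its lowest located minimum. For this saddle point the calculation finds a barrier of 33.4 kcal/mol in electronic energy above the reactant at its lowest located minimum at ωB97M-V/def2-TZVP//B3LYP-D3(BJ)/def2-SVP in the gas phase. On the height of the climb, the blind forecast of 25.0 kcal/mol for the barrier in electronic energy above the reactant at its lowest located minimum at ωB97M-V/def2-TZVP//B3LYP-D3(BJ)/def2-SVP in the gas phase lies 8.4 kcal/mol under the calculated value.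

The same saddle point can be quoted in other kinds of energy. Adding vibrations step by step, going from electronic energy to electronic energy with zero-point energy at B3LYP-D3(BJ)/def2-SVP in the gas phase lowers the barrier, counted from the reactant at its lowest located minimum, by 1.5 kcal/mol. Next, going from electronic energy to enthalpy at B3LYP-D3(BJ)/def2-SVP in the gas phase lowers the barrier, counted from the reactant at its lowest located minimum, by 1.8 kcal/mol. With the thermal terms complete, the result is a barrier of 32.9 kcal/mol in free energy (harmonic, 1 atm) above the reactant at its lowest located minimum at ωB97M-V/def2-TZVP//B3LYP-D3(BJ)/def2-SVP in the gas phase. Treating the soft vibrations after Grimme leaves a barrier of 32.5 kcal/mol in free energy (low modes after Grimme, 1 atm) above the reactant at its lowest located minimum at ωB97M-V/def2-TZVP//B3LYP-D3(BJ)/def2-SVP in the gas phase. The standard state of a free energy for dissolved species is a fixed reference concentration of one mole per litre in place of a reference pressure. Quoted that way, the step has a barrier of 32.9 kcal/mol in free energy (harmonic, 1 M) above the reactant at its lowest located minimum at ωB97M-V/def2-TZVP//B3LYP-D3(BJ)/def2-SVP in the gas phase.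

The starting point of the count matters too. Counting from the other zero, the computed path has a barrier of 28.7 kcal/mol in electronic energy above the minimum at the reactant end of the path at ωB97M-V/def2-TZVP//B3LYP-D3(BJ)/def2-SVP in the gas phase.

That leaves the balance between the two sides. The blind forecast of -16.0 kcal/mol for the reaction energy in electronic energy between the separate, relaxed molecules of the two sides at ωB97M-V/def2-TZVP//B3LYP-D3(BJ)/def2-SVP in the gas phase lies 1.7 kcal/mol over the calculated value and counts as a hit.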